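What could the forecaster see, and what stayed out of its reach? It saw the drawn structures and was told which bonds change; it saw no number from any calculation. The step as drawn is `CC/[CH:1]=[N+:2](\C)[CH2-:4].C/[CH:6]=[CH:7]/CC#N>>CC[C@@H:1]1[N:2](C)[CH2:4][C@H:6](C)[C@H:7]1CC#N`. As drawn, from left to right, this step is a 1,3-dipolar cycloaddition of an azomethine ylide to an alkene. Partner A is `[CH2-:4]/[N+:2](C)=[CH:1]/CC`, which bears C1, N2 and C4, and partner B is `C/[CH:6]=[CH:7]/CC#N`, which bears C6 and C7. Now the drawing itself. N2 joins C1 and C4, and it carries a methyl group. C1 bears an ethyl group, while C4 is a methylene end. C6 and C7 are the doubly bonded carbons of partner B: C6 bears a methyl group and C7 a cyanomethyl group. C1-C7 and C4-C6 form, and a ring of five atoms closes with N2 in it.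

From that much, what could be reasoned? The forecaster reasoned that a dipole with no stabilising group on either end would be a high-lying, reactive partner. It thought the methylene next to the cyano group would leave only a weak inductive effect on the alkene orbitals. The forecaster concluded that the pair would be poorly matched. It also expected substitution at both alkene ends to add to the cost of the climb. On the geometry, the forecaster argued that C4 would be the exposed and more nucleophilic end of the dipole. It expected C4-C6 to be the shorter contact at the transition state, and it expected C1-C7 to be the longer one because ethyl and cyanomethyl groups meet there. A strongly exothermic ring closure from a reactive dipole should, the forecaster's reasoning went, pass through an early transition state.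

Each of these claims needs its own number, and the height of the climb comes first. Here the level is ωB97M-V/def2-TZVP//B3LYP-D3(BJ)/def2-SVP in the gas phase, energies are told in electronic energy and a barrier is measured from the complex of the two partners, save where something else is named. Can one method be trusted alone here? One set of structures, the saddle point and the minima on both sides as optimised at B3LYP-D3(BJ)/def2-SVP, gives a barrier in electronic energy above the complex of the two partners in the gas phase of 1.2 kcal/mol at B3LYP-D3(BJ)/def2-SVP, 2.3 kcal/mol at B3LYP-D3(BJ)/def2-TZVP, 3.0 kcal/mol at M06-2X/def2-TZVP, 2.8 kcal/mol at ωB97X-D/6-311+G(d,p) and 2.4 kcal/mol at ωB97M-V/def2-TZVP. The blind forecast of 16.0 kcal/mol for the barrier in electronic energy above the complex of the two partners at ωB97M-V/def2-TZVP//B3LYP-D3(BJ)/def2-SVP in the gas phase proved 13.6 kcal/mol too high.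

What does the whole step yield in energy? Across the full path the calculation arrives at a reaction energy that comes to -68.7 kcal/mol between the minima at the two ends of the path, in electronic energy at ωB97M-V/def2-TZVP//B3LYP-D3(BJ)/def2-SVP in the gas phase.

Which pairing of frontier orbitals lies closer? The gap from the HOMO of partner B to the LUMO of partner A at B3LYP-D3(BJ)/def2-SVP, 7.2 eV, is larger than the gap from the HOMO of partner A to the LUMO of partner B at B3LYP-D3(BJ)/def2-SVP, 4.0 eV.

And what does it cost to bring the two partners into the shape of the saddle point? The electronic distortion energy of partner B at B3LYP-D3(BJ)/def2-SVP in the gas phase, 5.1 kcal/mol, is larger than that of partner A, 3.9 kcal/mol. Against that cost stands an electronic interaction energy of -15.7 kcal/mol between the two distorted partners at the transition state at B3LYP-D3(BJ)/def2-SVP in the gas phase.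

The geometry comes next, one contact at a time. The optimised structure has C1-C7 at 2.58 Å at the transition state. The forecast of 2.40 Å for C1-C7 proved 0.18 Å too short. For the second contact, the same structure has C4-C6 at 2.52 Å. The forecast of 2.22 Å for C4-C6 proved 0.30 Å too short. Set side by side, C1-C7 at the transition state, 2.58 Å, is longer than C4-C6, 2.52 Å. Where do these two bonds finish? The path closes with C1-C7 at 1.55 Å at the product end of the path and C4-C6 at 1.56 Å.

A length alone leaves open how much bonding is present, so a second measure has to be brought in. The charges are IAO charges and the bond orders are of Wiberg's kind, in the IAO basis, at B3LYP-D3(BJ)/def2-SVP. The new bonds stand at C1-C7 with a bond order of 0.19 at the transition state and C4-C6 with a bond order of 0.22. Among the bonds present from the start, the calculation has C1-N2 with a bond order of 1.34, C4-N2 with a bond order of 1.33 and C7-C6 with a bond order of 1.68.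

How far along the way is that? At the transition state, C4-C6 and C1-C7 are about equally far along. The two forming bonds have made 18% of their change in bond order on average at the transition state. The blind forecast that the transition state would be early holds: the saddle point is early.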